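As drawn in `O=[N+]([O-])c1ccc([N:1]=[N+:2]=[N-:3])cc1.COC(=O)[C:7]#[N:9]>>COC(=O)[c:7]1[n:1](-c2ccc([N+](=O)[O-])cc2)[n:2][n:3][n:9]1`, a phenyl ring stands directly on N1 of the azide, and that ring carries a nitro group para to N1, while the carbonyl carbon of a methyl ester group stands directly on C7 of the cyano group. As drawn, from left to right, this step is a 1,3-dipolar cycloaddition of an organic azide to a cyano group. N3 is the unsubstituted terminal nitrogen of the azide chain N1, N2, N3, and N9 is the unsubstituted terminal nitrogen of the cyano group. The azide is drawn with a formal positive charge on N2 and a formal negative charge on N3, and N1 carries none. C7 and N9 are joined by a triple bond in the reactant. The labels give the pairing of the ends: the substituted end N1 meets the carbon C7, and the unsubstituted end N3 meets the nitrogen N9. N1-C7 forms, and N3-N9 forms in the same step. These two new bonds close a five-membered ring of one carbon and four nitrogens. In that ring N1 bears the aryl group and is bonded to C7 and N2, C7 bears the ester group, and N3 is bonded to N2 and N9. The formal charges of N2 and N3 are gone from the drawing of the product ring.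

On geometries from B3LYP-D3(BJ)/def2-SVP throughout: electronic energies in the gas phase, with barriers from the separated molecules. At B3LYP-D3(BJ)/def2-SVP this step's barrier is 18.3 kcal/mol, at ωB97M-V/def2-TZVP 22.9 kcal/mol: a move by +4.6 kcal/mol. The 31 steps of its class computed alike show +5.5 kcal/mol in the median for that change, eight of ten between +4.8 kcal/mol and +8.6 kcal/mol: this step lies under the lower end of that span. The class's median added to the barrier at B3LYP-D3(BJ)/def2-SVP estimates the barrier at ωB97M-V/def2-TZVP for a next step computed alike, 3.1 kcal/mol being the allowance: in the class itself that held for eight of ten or more of the steps. Before anything is added, this step's two barriers stand 4.6 kcal/mol apart; the sum with the median is 23.8 kcal/mol, 0.9 kcal/mol the distance left: within the allowance; the allowance is the longer of the span's two sides from the median, so a step beyond the end nearer the median can still lie within the allowance. This step is one of the 31 steps counted.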